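Start with the groups in this reaction: `CO[CH2:9]/[CH:1]=[CH:2]\[CH:8]=[CH:5]\c1ccccc1>>CO/[CH:9]=[CH:1]/[CH:2]=[CH:8]\[CH2:5]c1ccccc1`. C9 carries a methoxy group and the hydrogen H9, and C1 next to it is doubly bound to C2. C5 sits at the other end of the chain and carries a phenyl ring, and C8 next to it is doubly bound to C5. A single bond joins C2 to C8.

What has to change? The H9-C9 bond breaks and the H9-C5 bond forms. C9-C1 and C2-C8 each rise to a double bond, while C1-C2 and C8-C5 each drop to a single bond. The step drawn here, read from left to right, is a [1,5]-sigmatropic hydrogen shift.

What would you expect from these structures alone? The forecaster pictured a single concerted event, with one transition state and no intermediate. It reasoned that the path would therefore run in one stage. The forecaster reasoned that the conjugation of the phenyl ring would be partly spent at C5, and that the methoxy group would gain a place on a double bond. It concluded that the step should then be close to thermoneutral. The transition state should then lie midway between the two ends, with H9 about equally distant from C9 and C5. The forecaster inferred that neither bond change would lead and that the two would go together. The forecaster thought the chain would have to bring C9 and C5 close, and that this should cost energy. It argued that the methoxy group on C9 would donate electron density to the carbon giving up H9, and that this should trim the barrier.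

Now let the calculation speak. Here the level is B3LYP-D3(BJ)/def2-SVP in the gas phase, energies are told in electronic energy and a barrier is measured from the minimum at the reactant end of the path, save where something else is named. By bond order is meant the Wiberg bond order in the IAO basis.

Where does the transition state lie? The transition state lies at 48% of the stretch of the path in which the bonds change. Look at H9, C9 and C5 at that point: 48% of the way along the stretch of the path in which the bonds change, the electronic energy at B3LYP-D3(BJ)/def2-SVP in the gas phase lies 30.2 kcal/mol above the minimum at the reactant end of the path; H9-C5 measures 1.45 Å (bond order 0.44), H9-C9 measures 1.43 Å (0.45).

How high is this climb? The calculation gives a 34.1 kcal/mol barrier at ωB97M-V/def2-TZVP//B3LYP-D3(BJ)/def2-SVP in the gas phase, in electronic energy, above the minimum at the reactant end of the path. The path's own barrier comes to a 30.2 kcal/mol barrier at B3LYP-D3(BJ)/def2-SVP in the gas phase, in electronic energy, above the minimum at the reactant end of the path. The blind forecast of 32.0 kcal/mol for the barrier in electronic energy above the minimum at the reactant end of the path at B3LYP-D3(BJ)/def2-SVP in the gas phase was 1.8 kcal/mol too high, which counts as a hit.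

Do H9-C9 and H9-C5 change one after the other, or in step? The blind forecast that the two bonds would change together along the path holds: along the path H9-C9 and H9-C5 change together. Where does each reach its midpoint? H9-C5 is half changed at 49% of the stretch of the path in which the bonds change, and H9-C9 is half changed at 47% of that stretch.

How far have the two bonds come at the transition state? The blind forecast that the transition state would be central holds: at the transition state the two forming and breaking bonds stand, on average, at 49% of their change in bond order; under 40% counts as early and over 60% as late, so it is central; the per cent of the stretch measures something else, the place on the way. On the shape of the path, the blind forecast that the path would run in one stage holds: along the path the bonds change in one stage.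

Now go on along the path and keep your eye on H9-C9 and H9-C5: 98% of the way along the stretch of the path in which the bonds change, the electronic energy at B3LYP-D3(BJ)/def2-SVP in the gas phase lies 12.6 kcal/mol above the minimum at the reactant end of the path; H9-C5 measures 1.11 Å (bond order 0.87), H9-C9 measures 2.00 Å (0.05). From the point at 98% of that stretch the energy has 14.3 kcal/mol yet to fall to the minimum at the product end of the path. The whole step has a -1.7 kcal/mol reaction energy at B3LYP-D3(BJ)/def2-SVP in the gas phase, in electronic energy, between the minima at the two ends of the path.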